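What does the transition state of `CC[CH:1]=[N+:2]=[N-:7].O=C(C(F)(F)F)[C:5]1=[CH:8]CCC1>>CC[C@H:1]1[N:2]=[N:7][C@@H:8]2CCC[C@:5]12C(=O)C(F)(F)F` look like, and what does this step cost in energy? The forecaster could see the structures, the bonds that change and what was asked; the numbers of the calculation lay outside its view. As drawn, from left to right, this step is a 1,3-dipolar cycloaddition of a diazo compound to an alkene. Partner A is `CC[CH:1]=[N+:2]=[N-:7]`, which bears C1, N2 and N7, and partner B is `O=C([C:5]1=[CH:8]CCC1)C(F)(F)F`, which bears C5 and C8.

The structures can be read directly. Partner A is a chain of C1, N2 and N7, with an ethyl group on C1. Partner B is a ring of five carbons that holds the double bond C5-C8, and the trifluoroacetyl group sits on C5. Two bonds form, C1-C5 and N7-C8, and they close a new ring of five atoms: C1, N2, N7, C8 and C5. C1-N2 and C5-C8 drop to single bonds. The product is two five-membered rings that share C5-C8. In it C5 is bonded to four carbons, while C8 keeps its hydrogen.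

The forecaster reasoned from these features alone. It reasoned that the trifluoroacetyl group would pull electron density out of the double bond and speed up attack by C1. The forecaster judged C5 to be the less electrophilic end of that bond and the harder one to reach. It concluded that the load at C5 and the mismatch in polarity should raise the barrier. The forecaster expected C1-C5 to be the longer partial bond and N7-C8 the shorter one. Both partial bonds should still be long at the saddle point and the dipole should be largely intact, so the forecaster expected an early transition state.

Now the calculation, beginning with the geometry. Along the path the bonds change in one stage. The optimised structure has a C1-C5 distance of 2.37 Å at the transition state. The forecast of 2.35 Å for C1-C5 came out 0.02 Å too short, which counts as a hit. The second new bond appears with an N7-C8 distance of 2.04 Å. The forecast of 2.25 Å for N7-C8 came out 0.21 Å too long. For comparison, the path closes with a C1-C5 distance of 1.57 Å at the product end of the path and an N7-C8 distance of 1.48 Å.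

How far have the bonds come? The bond orders are of Wiberg's kind, in the IAO basis and the charges are IAO charges, at B3LYP-D3(BJ)/def2-SVP. The saddle point carries C1-C5 with a bond order of 0.28 at the transition state and N7-C8 with a bond order of 0.42. Bonds already in place in the partners appear as C1-N2 with a bond order of 1.31, C5-C8 with a bond order of 1.38 and N2-N7 with a bond order of 2.21. Expressed as progress, C1-C5 has covered 29% of the way to its product bond order, and N7-C8 has covered 41% of the way to its product bond order. On average the two forming bonds stand at 35% of their change in bond order. On the position of the saddle point, the blind forecast that the transition state would be early holds: the saddle point is early.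

The charges on the atoms at the two ends of the diazo chain come next. The path opens with C1 with a charge of -0.23 e at the reactant end of the path and comes to C1 with a charge of -0.09 e at the transition state. The terminal nitrogen goes from N7 with a charge of -0.16 e at the reactant end of the path to N7 with a charge of -0.09 e at the transition state.

The energies remain. The setting, unless another is named: electronic energy, B3LYP-D3(BJ)/def2-TZVP//B3LYP-D3(BJ)/def2-SVP, the gas phase, with a barrier measured from the separated molecules. Among the frontier orbitals the calculation places the HOMO of partner A at -5.7 eV at B3LYP-D3(BJ)/def2-SVP beside the LUMO of partner B at -2.3 eV at B3LYP-D3(BJ)/def2-SVP. The gap from the HOMO of partner A to the LUMO of partner B at B3LYP-D3(BJ)/def2-SVP, 3.4 eV, is smaller than the gap from the HOMO of partner B to the LUMO of partner A at B3LYP-D3(BJ)/def2-SVP, 6.2 eV.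

Across the whole step there is a -26.0 kcal/mol reaction energy at B3LYP-D3(BJ)/def2-TZVP//B3LYP-D3(BJ)/def2-SVP in the gas phase, in electronic energy, between the separate, relaxed molecules of the two sides.

To reach the saddle point each partner must change its shape, and the electronic distortion energy of partner B at B3LYP-D3(BJ)/def2-SVP in the gas phase, 9.7 kcal/mol, is smaller than that of partner A, 19.3 kcal/mol. Against this cost stands an electronic interaction energy of -24.8 kcal/mol between the two distorted partners at the transition state at B3LYP-D3(BJ)/def2-SVP in the gas phase. The 19.3 kcal/mol of electronic energy to distort partner A, the 9.7 kcal/mol of electronic energy to distort partner B and the electronic interaction energy of -24.8 kcal/mol between them add up to the barrier of 4.2 kcal/mol in electronic energy above the separated molecules at B3LYP-D3(BJ)/def2-SVP in the gas phase. The step then has to clear a 9.1 kcal/mol barrier at B3LYP-D3(BJ)/def2-TZVP//B3LYP-D3(BJ)/def2-SVP in the gas phase, in electronic energy, above the separated molecules. The blind forecast of 17.0 kcal/mol for the barrier in electronic energy above the separated molecules at B3LYP-D3(BJ)/def2-TZVP//B3LYP-D3(BJ)/def2-SVP in the gas phase came out 7.9 kcal/mol too high. On the same geometries the more reliable ωB97M-V/def2-TZVP gives this step a barrier of 8.8 kcal/mol and a reaction energy of -38.8 kcal/mol.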